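`CO[C:5]([O:1][CH2:4][C:8](c1ccco1)=[CH2:9])=[S:2]>>CO[C:5](=[O:1])[S:2][CH2:9][C:8](c1ccco1)=[CH2:4]`

`CO[C:5]([O:1][CH2:4][C:8](c1ccccc1)=[CH2:9])=[S:2]>>CO[C:5](=[O:1])[S:2][CH2:9][C:8](c1ccccc1)=[CH2:4]`

As drawn, from left to right, either reaction is a [3,3] rearrangement of an O-allylic thiono compound to the S-allylic thiolo compound, drawn as one step.

Both reactions share one reacting chain of six atoms, S2, C5, O1, C4, C8 and C9, and one methoxy group, which stays on C5 throughout. In each reactant C5 is a thiocarbonyl carbon, double-bonded to S2 and single-bonded to O1; O1 carries the methylene carbon C4, C4 is joined to C8, and C8 is double-bonded to the terminal methylene carbon C9. In both the 2-furyl member and the phenyl member, S2-C9 forms and O1-C4 breaks. In the same step C5-O1 rises to a double bond, S2-C5 drops to a single bond, C4-C8 rises to a double bond and C8-C9 drops to a single bond. The one group changed stands on C8: a 2-furyl ring, joined through the ring carbon next to its oxygen, in the 2-furyl member, and a phenyl ring in the phenyl member. C8 is an end of neither S2-C9 nor O1-C4; it is bonded to C4 and C9, the carbon atoms of those two bonds. Each product is a carbonyl compound: C5 bears the methoxy group, a double bond to O1 and a single bond to S2, S2 carries C9, and C4 is now the terminal methylene carbon, double-bonded to C8, which still bears its ring.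

The geometries come from B3LYP-D3(BJ)/def2-SVP for both levels; two barriers that lie 1.0 kcal/mol or less apart count as too close to call; for either member a barrier is the height above the reactant at its lowest located minimum; the kind of energy and the medium stay the same throughout: electronic energy, in the gas phase. The barriers at B3LYP/def2-SVP are 28.3 kcal/mol for the 2-furyl member and 26.3 kcal/mol for the phenyl member; between the two lies a gap of 2.0 kcal/mol, the phenyl member being the lower. At B3LYP-D3(BJ)/def2-SVP the barrier is 25.3 kcal/mol for the 2-furyl member and 23.7 kcal/mol for the phenyl member, a gap of 1.6 kcal/mol with the phenyl member as the lower. The change from B3LYP/def2-SVP to B3LYP-D3(BJ)/def2-SVP moves the 2-furyl member's barrier by -3.0 kcal/mol and the phenyl member's by -2.6 kcal/mol; taken as the phenyl member's barrier less the 2-furyl member's, the gap is -2.0 kcal/mol at B3LYP/def2-SVP and -1.6 kcal/mol at B3LYP-D3(BJ)/def2-SVP, a move of 0.4 kcal/mol. Over 143 counted pairs, made of 121 reactions of this class, 2.5 kcal/mol is the median size of a barrier's move and 0.8 kcal/mol that of a gap's; eight of ten gaps move by 1.6 kcal/mol or less; 77 of the pairs have a gap that is called at B3LYP/def2-SVP: at B3LYP-D3(BJ)/def2-SVP the order is kept in 55 of these, turned round in 3 and too close to call in 19; this pair is one of those counted. With a further pair of the class in view, the gap at B3LYP/def2-SVP carries over to B3LYP-D3(BJ)/def2-SVP as it is, within 1.6 kcal/mol in eight cases of ten; a barrier by itself moves by 2.5 kcal/mol in the median, at least twice as far as a gap (0.8 kcal/mol); the 1.6 kcal/mol comes from the spread of the gaps' moves and holds nothing of the error of either level. For this pair the gap's move is 0.4 kcal/mol: within the 1.6 kcal/mol of eight in ten; the order of the two holds, with the phenyl member the lower at B3LYP/def2-SVP as at B3LYP-D3(BJ)/def2-SVP.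

How often such an estimate holds was counted on some computed cases of the class; for further cases it may hold less often.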